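`C[N+:3]([B-:9](F)(F)[CH2:5][CH:2]=[CH2:6])=[CH2:7]>>C[N:3]([B:9](F)F)[CH2:7][CH2:6][CH:2]=[CH2:5]`

`COC(=O)C[N+:3]([B-:9](F)(F)[CH2:5][CH:2]=[CH2:6])=[CH2:7]>>COC(=O)C[N:3]([B:9](F)F)[CH2:7][CH2:6][CH:2]=[CH2:5]`

As drawn, from left to right, either reaction is a transfer of the allyl group from boron to the imine carbon within the adduct of an allylborane with an imine, over a ring of six, giving an aminoborane.

Same in both: the reacting core. B9 carries two fluorines, an allyl chain and N3, with a formal minus charge on B9 and a formal plus charge on N3. The allyl chain runs from B9 through C5 and C2 to the terminal alkene carbon C6, and N3 is double-bonded to the methylene carbon C7. So C6 and C7 are the ends that meet. In both members C6-C7 forms and C5-B9 breaks. In the same step C2-C5 rises to a double bond, C6-C2 drops to a single bond, and N3-C7 drops to a single bond. The one change is the group on N3: a methyl group in the methyl member, and in the (methoxycarbonyl)methyl member a methylene carbon bearing a methyl ester. As drawn, N3 neither gains nor loses a bond partner, but it is the direct neighbour of C7 and of B9, two of the atoms that do. In the (methoxycarbonyl)methyl member the ester carbonyl carbon is two bonds from N3. Each product is a neutral aminoborane: N3 is bonded to B9, which keeps both fluorines, to its group, and to C7 of a four-carbon chain C7, C6, C2, C5 ending in a terminal alkene.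

Gaps of 1.0 kcal/mol or less are left uncalled; the numbers compared are electronic energies in the gas phase; both members' barriers are counted from the reactant at its lowest located minimum; the geometries come from B3LYP-D3(BJ)/def2-SVP for both levels. Each member's transition state is a boat; the chair paths are not compared here.

The barriers at B3LYP-D3(BJ)/def2-SVP are 11.4 kcal/mol for the methyl member and 10.6 kcal/mol for the (methoxycarbonyl)methyl member, a gap of 0.8 kcal/mol: too close to call.

For the methyl member the barrier at B3LYP-D3(BJ)/def2-TZVP is 12.5 kcal/mol, for the (methoxycarbonyl)methyl member it is 11.4 kcal/mol, a gap of 1.1 kcal/mol with the (methoxycarbonyl)methyl member as the lower.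

Going from B3LYP-D3(BJ)/def2-SVP to B3LYP-D3(BJ)/def2-TZVP, the barrier of the methyl member moves by +1.1 kcal/mol, that of the (methoxycarbonyl)methyl member by +0.8 kcal/mol; the gap, the (methoxycarbonyl)methyl member's barrier less the methyl member's, goes from -0.8 kcal/mol to -1.1 kcal/mol: a move of 0.3 kcal/mol.

With 182 pairs of 134 reactions of this class counted, by size, the median move is 1.4 kcal/mol for a barrier and 0.2 kcal/mol for a gap, and eight gaps of ten move by 0.5 kcal/mol or less; of the 117 pairs with a called gap at B3LYP-D3(BJ)/def2-SVP the order is the same at B3LYP-D3(BJ)/def2-TZVP for 109, the other way round for none and too close to call for 8; this pair is one of those counted.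

Should a further pair of this class come up, the gap at B3LYP-D3(BJ)/def2-TZVP is usually found within 0.5 kcal/mol of the gap at B3LYP-D3(BJ)/def2-SVP; a barrier by itself moves by 1.4 kcal/mol in the median, at least twice as far as a gap (0.2 kcal/mol); these numbers leave aside how near either level comes to the truth.

Here the gap moves by 0.3 kcal/mol, which is within the allowance of 0.5 kcal/mol; and an order that cannot be called at B3LYP-D3(BJ)/def2-SVP is called at B3LYP-D3(BJ)/def2-TZVP: the lower barrier is the (methoxycarbonyl)methyl member's.

How often such an estimate holds was counted on some computed cases of the class; for further cases it may hold less often.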